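In the step `C/[N:5]=[CH:1]/[CH:7]=[CH:8]\[O:4][Si:6](C)(C)C1CC1>>C[N:5](/[CH:1]=[CH:7]\[CH:8]=[O:4])[Si:6](C)(C)C1CC1`, the silicon atom Si6 bears two methyl groups and a cyclopropyl group, its fourth bond runs to O4, and the nitrogen atom N5 bears a methyl group.

As drawn, from left to right, this step is a 1,5-shift of a silyl group from oxygen to nitrogen.

The reactant is an open chain that joins an imine and a silyl enol ether at one carbon-carbon single bond: N5 is double-bonded to C1, C1 is singly bonded to C7, C7 is double-bonded to C8, and C8 is singly bonded to O4. Each of C1, C7 and C8 bears one hydrogen atom, and the chain O4, C8, C7, C1, N5 links the oxygen to the nitrogen. No atom in either drawing carries a formal charge. Two bonds at silicon change: N5-Si6 forms and O4-Si6 breaks. Along the chain, N5-C1 drops to a single bond, C1-C7 rises to a double bond, C7-C8 drops to a single bond, and C8-O4 rises to a double bond. The product `C[N:5](/[CH:1]=[CH:7]\[CH:8]=[O:4])[Si:6](C)(C)C1CC1` has N5 bearing the silyl group, the methyl group and C1, and O4 as an aldehyde oxygen on C8.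

The two barriers are taken from the reactant at its lowest located minimum; one level serves throughout, B3LYP-D3(BJ)/def2-SVP, for geometries and harmonic frequencies too; free energies are for an ideal gas at 1 atm, 298.15 K; in this class one molecule passes through the saddle point. A Gibbs free energy of activation adds to the electronic barrier the changes in zero-point energy, thermal enthalpy and, times minus the temperature, entropy. In electronic energy the barrier is 10.6 kcal/mol, in free energy 14.6 kcal/mol: this step's correction comes to +4.0 kcal/mol. Four in five of 65 counted steps of the class show a correction from +1.5 kcal/mol to +3.5 kcal/mol, median +2.3 kcal/mol; this step's correction lies over that range. With 2.3 kcal/mol added, the electronic barrier met the barrier in free energy within 1.2 kcal/mol in at least four of five counted steps; the same serves for a further step of the class. Checked on this step itself: 12.9 kcal/mol from the rule, 14.6 kcal/mol from the calculation, a distance of 1.7 kcal/mol, outside the margin.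

How often such an estimate holds was counted on some computed cases of the class; for further cases it may hold less often.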